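`C[N@+:6](c1c(F)c(F)c(F)c(F)c1F)([CH2:7][C:3]#[CH:8])[O-:1]`

Student: One saddle point seems to come with several barriers, so which number is "the barrier"?

Tutor: Let us take one step and begin with its bonds: C8-O1 has to form and C7-N6 has to break, in `C[N@+:6](c1c(F)c(F)c(F)c(F)c1F)([CH2:7][C:3]#[CH:8])[O-:1]>>C[N:6](c1c(F)c(F)c(F)c(F)c1F)[O:1][CH:8]=[C:3]=[CH2:7]`. As drawn, from left to right, this step is a [2,3] shift of propargylamine N-oxides to O-allenyl hydroxylamines.

Read the two sides slowly. On the left, N6 carries a formal positive charge and four substituents: a methyl group, a ring with five fluorine atoms, the oxygen O1 with its formal negative charge, and the chain that runs through C7 and C3 to the terminal carbon C8. On the right both formal charges are gone, N6 has three substituents, and O1 is joined to C8. C3-C7 gains double-bond character, and C8-C3, drawn triple on the left, is drawn double on the right, so the chain ends as an allenyl group.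

Two questions stand open. How high is the saddle point between these two ends, and how does that height read in each kind of energy? And where does the step lead?

Before any number, we fix the convention: barriers are counted from the reactant at its lowest located minimum; unless something else is named they are given in electronic energy, in the gas phase, at ωB97M-V/def2-TZVP//B3LYP-D3(BJ)/def2-SVP. Counted that way, the step has a barrier of 20.9 kcal/mol at ωB97M-V/def2-TZVP//B3LYP-D3(BJ)/def2-SVP in the gas phase, in electronic energy, above the reactant at its lowest located minimum. This is our starting line, and each kind of energy below is another correct way of quoting the same saddle point.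

Zero-point energy comes next, and with it the step shows a barrier of 19.2 kcal/mol at ωB97M-V/def2-TZVP//B3LYP-D3(BJ)/def2-SVP in the gas phase, in electronic energy with zero-point energy, above the reactant at its lowest located minimum. For enthalpy, the calculation places a barrier of 19.2 kcal/mol at ωB97M-V/def2-TZVP//B3LYP-D3(BJ)/def2-SVP in the gas phase, in enthalpy, above the reactant at its lowest located minimum.

The free energy of activation is the difference in Gibbs free energy between the transition state and the reactant, the quantity that enters the rate constant of a step. Here the step has a barrier of 19.5 kcal/mol at ωB97M-V/def2-TZVP//B3LYP-D3(BJ)/def2-SVP in the gas phase, in free energy (harmonic, 1 atm), above the reactant at its lowest located minimum. Now take the low modes after Grimme, and the step shows a barrier of 19.3 kcal/mol at ωB97M-V/def2-TZVP//B3LYP-D3(BJ)/def2-SVP in the gas phase, in free energy (low modes after Grimme, 1 atm), above the reactant at its lowest located minimum.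

The standard state is the remaining choice on our list. With the other standard state, the harmonic treatment gives a barrier of 19.5 kcal/mol at ωB97M-V/def2-TZVP//B3LYP-D3(BJ)/def2-SVP in the gas phase, in free energy (harmonic, 1 M), above the reactant at its lowest located minimum. The treatment after Grimme gives a barrier of 19.3 kcal/mol at ωB97M-V/def2-TZVP//B3LYP-D3(BJ)/def2-SVP in the gas phase, in free energy (low modes after Grimme, 1 M), above the reactant at its lowest located minimum.

So "the barrier" is whichever of these the speaker names, and the name has to travel with the number.

Now the end of the path. The step has a reaction energy of -34.2 kcal/mol at B3LYP-D3(BJ)/def2-SVP in the gas phase, in electronic energy, between the minima at the two ends of the path. It also has a reaction energy of -27.6 kcal/mol at ωB97M-V/def2-TZVP//B3LYP-D3(BJ)/def2-SVP in the gas phase, in electronic energy, between the minima at the two ends of the path.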